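The chloro member is drawn as `C[C:1](Cl)=[C:9]=O.COC(=O)OC[CH:4]=[O:7]>>COC(=O)OC[C@@H:4]1[C@:1](C)(Cl)[C:9](=O)[O:7]1`, the ethyl member as `CC[C:1](C)=[C:9]=O.COC(=O)OC[CH:4]=[O:7]>>CC[C@:1]1(C)[C:9](=O)[O:7][C@@H:4]1COC(=O)OC`. The pair shown is made of two reactions of a single class: from left to right as drawn, a [2+2] cycloaddition of a ketene with a carbonyl compound to a beta-lactone each time.

One group separates the two reactions: the chloro member carries a chlorine atom on C1 where the ethyl member carries an ethyl group. On the left-hand side of each stands a ketene, whose C1 also bears a methyl group and is doubly bonded to C9, beside the same aldehyde, whose carbonyl carbon C4 is doubly bonded to O7 and carries a methylene group with a methyl carbonate on it. The right-hand side of each is one molecule, a beta-lactone, built on a four-membered ring. Two bonds form in both reactions, C1-C4 and C9-O7, and neither exists on the left-hand side. C1-C9 drops to a single bond, and C4-O7 drops to a single bond. The ring runs from C1 through C9 and O7 to C4 and back to C1. The changed group sits directly on C1, an atom whose bonds change: on the left-hand side it stands on the ketene carbon, on the right-hand side on the ring carbon bonded to both C4 and C9.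

Reaction energies are ranked with their signs, the more negative being the lower, and not ranked at 1.0 kcal/mol or less apart; one definition serves both members: right-hand side less left-hand side, taken between the separate, relaxed molecules of the two sides; structures are not part of the comparison: reactants and products are those optimised at B3LYP-D3(BJ)/def2-SVP for both levels; what is compared throughout is the electronic reaction energy in the gas phase. At B3LYP/def2-SVP, -33.9 kcal/mol is computed as the reaction energy of the chloro member, -28.7 kcal/mol as that of the ethyl member: the chloro member is lower in reaction energy by 5.2 kcal/mol. The reaction energies at B3LYP-D3(BJ)/def2-SVP are -39.8 kcal/mol (the chloro member) and -36.2 kcal/mol (the ethyl member): the chloro member is lower in reaction energy by 3.6 kcal/mol. On paper, the ethyl member's reaction forwards and the chloro member's backwards add up to an exchange, whose energy is the ethyl member's reaction energy less the chloro member's. On going from B3LYP/def2-SVP to B3LYP-D3(BJ)/def2-SVP the reaction energy of the chloro member shifts by -5.9 kcal/mol, the one of the ethyl member by -7.5 kcal/mol; the difference was +5.2 kcal/mol and becomes +3.6 kcal/mol: a change of 1.6 kcal/mol. In this class, where 461 pairs of 357 reactions are counted, the median shift of a reaction energy is 5.4 kcal/mol in size, the median change of a difference 0.9 kcal/mol; eight in ten differences change by 1.5 kcal/mol or less; ranking is possible at B3LYP/def2-SVP for 396 pairs: at B3LYP-D3(BJ)/def2-SVP the ranking comes out the same in 379, opposite in none, too close to call in 17; this pair was itself counted. If a further pair from the class is to be judged, the difference at B3LYP/def2-SVP is kept as the estimate at B3LYP-D3(BJ)/def2-SVP, with 1.5 kcal/mol either way covering eight cases out of ten; the lower member stays the lower in 379 of 396 pairs that can be ranked; for a single reaction energy the median shift is 5.4 kcal/mol, two times the difference's 0.9 kcal/mol or more; whether either level is right in itself, these counts do not say. In this pair the difference changes by 1.6 kcal/mol, outside the rule's 1.5 kcal/mol; the chloro member stays the lower member, at B3LYP/def2-SVP and at B3LYP-D3(BJ)/def2-SVP.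

How often such an estimate holds was counted on some computed cases of the class; for further cases it may hold less often.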